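Start with what sits on the atoms that have to react. In the azide `N#CC[N:9]=[N+:1]=[N-:6]` the chain runs N9, N1, N6: N9 carries the cyanomethyl group, N1 stands in the middle with nothing on it, and N6 is the bare end. In the alkyne `Fc1cccc([C:7]#[CH:8])c1` the triple bond joins C7 and C8: C7 carries the fluorophenyl ring and C8 carries a hydrogen. Each partner has one substituted end and one bare end. That leaves two ways to lay one molecule across the other.

One way runs `N#CC[N:9]=[N+:1]=[N-:6].Fc1cccc([C:7]#[CH:8])c1>>N#CC[n:9]1[n:1][n:6][cH:8][c:7]1-c1cccc(F)c1`. Here N9-C7 and N6-C8 form, and the two substituted atoms end up as ring neighbours in `N#CCn1nncc1-c1cccc(F)c1`. This is the substituted carbon at substituted nitrogen path. The other way runs `N#CC[N:9]=[N+:1]=[N-:6].Fc1cccc([C:7]#[CH:8])c1>>N#CC[n:9]1[n:1][n:6][c:7](-c2cccc(F)c2)[cH:8]1`. Here N9-C8 and N6-C7 form, giving `N#CC[n:9]1[cH:8][c:7](-c2cccc(F)c2)[n:6][n:1]1`, with C8 standing between N9 and C7. This is the substituted carbon at terminal nitrogen path. Two bonds form on each path and each ends in a five-membered ring, and the difference lies in which end meets which.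

Here is what one would expect from the drawings alone. The forecaster reasoned, mistakenly, that the cyanomethyl group would make N6 the more nucleophilic end of the azide; that end is in fact the substituted nitrogen, N9. The forecaster argued that the path joining C7 to N9 would force the fluorophenyl ring and the cyanomethyl group into the same region of the forming ring, and that this would raise its barrier. The forecaster thought that the path forming N6-C7 would keep the two groups apart, and that N6 would then bond to the carbon best able to carry developing charge through the ring. The forecaster expected that the substituted carbon at terminal nitrogen path would have the lower barrier, and it guessed a size for the gap.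

Unless the sentence names something else, read every energy as electronic energy at ωB97M-V/def2-TZVP on geometries from B3LYP-D3(BJ)/def2-SVP in the gas phase and every barrier as measured from the separated molecules. On the choice of path, the blind forecast that the substituted carbon at terminal nitrogen path would have the lower barrier does not hold: the barrier in electronic energy above the separated molecules at ωB97M-V/def2-TZVP//B3LYP-D3(BJ)/def2-SVP in the gas phase on the substituted carbon at substituted nitrogen path, 17.4 kcal/mol, is lower than that on the substituted carbon at terminal nitrogen path, 20.1 kcal/mol. The blind forecast of 1.5 kcal/mol for the gap by which the substituted carbon at terminal nitrogen path would lie below the other, both barriers taken in electronic energy above the separated molecules at ωB97M-V/def2-TZVP//B3LYP-D3(BJ)/def2-SVP in the gas phase, came out 4.2 kcal/mol too large.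

Now walk each path up to its transition state, where the reacting atoms form a ring of five. Charges are IAO charges and bond orders are Wiberg bond orders in the IAO basis, at B3LYP-D3(BJ)/def2-SVP. Take the substituted carbon at substituted nitrogen path, where the two new bonds are N9-C7 and N6-C8. N6-C8 at the transition state of the substituted carbon at substituted nitrogen path, 2.12 Å, is shorter than N9-C7, 2.25 Å. Turning to the other path, the pair to look at is N9-C8 and N6-C7. N6-C7 at the transition state of the substituted carbon at terminal nitrogen path, 2.25 Å, is longer than N9-C8, 2.17 Å, and at the transition state of the substituted carbon at terminal nitrogen path, N9-C8 and N6-C7 are about equally far along. The transition state is early in both paths.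

Back to the energy gap between the two paths. The barrier in electronic energy above the separated molecules at ωB97M-V/def2-TZVP//B3LYP-D3(BJ)/def2-SVP in the gas phase of the substituted carbon at substituted nitrogen path lies 2.7 kcal/mol below that of the substituted carbon at terminal nitrogen path. The substituted carbon at substituted nitrogen path is favoured over the substituted carbon at terminal nitrogen path, of the paths computed.

The next question is how the two transition states differ atom by atom. Start at the azide end: the two paths are about the same in the charge on N9 and the charge on N6, all at the transition state. Next come the alkyne carbons, with a charge of 0.00 e on C7 at the transition state of the substituted carbon at substituted nitrogen path and a charge of -0.20 e on C8. The matching pair is a charge of -0.04 e on C7 at the transition state of the substituted carbon at terminal nitrogen path and a charge of -0.18 e on C8.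

For the two ring products, the reaction energy in electronic energy between the separate, relaxed molecules of the two sides at ωB97M-V/def2-TZVP//B3LYP-D3(BJ)/def2-SVP in the gas phase on the substituted carbon at terminal nitrogen path, -74.3 kcal/mol, and that on the substituted carbon at substituted nitrogen path, -73.3 kcal/mol, are about the same. The barrier in electronic energy above the separated molecules at B3LYP-D3(BJ)/def2-SVP in the gas phase on the substituted carbon at substituted nitrogen path, 11.5 kcal/mol, is lower than that on the substituted carbon at terminal nitrogen path, 14.5 kcal/mol.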